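`C[N:2](C)[CH:6](C)[CH3:1]`

Two bonds at one carbon have to be given up in this step, and one new bond has to be made. C6-C1 breaks, C6-H6 breaks, and C1-H6 forms, so that the methyl group on C6 leaves together with the hydrogen of the same carbon as methane. The whole change reads `C[N:2](C)[CH:6](C)[CH3:1]>>C[N+:2](C)=[C-:6]C.[CH4:1]`. The reactant `C[CH:6]([CH3:1])[N:2](C)C` is an amine in which N2 bears two methyl groups and the carbon C6; C6 in turn bears two methyl groups, one of them C1, and the hydrogen H6. What remains once methane `[CH4:1]` has gone is `C[C-:6]=[N+:2](C)C`, drawn with a positive formal charge on N2, a negative formal charge on C6 and a double bond between them, where the reactant is drawn with a single bond. At the saddle point C1, C6 and H6 form a three-membered ring of reacting atoms, and the bond from C6 to N2 lies outside that ring.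

The saddle point and the minima on both sides of it were optimised at B3LYP-D3(BJ)/def2-SVP in the gas phase; every other level discussed below is a single point on those structures. Two questions are then open. How high is the barrier for expelling methane from a single carbon in this way? And how far does the answer depend on the level at which the energy is evaluated? For what comes next, energies are given in electronic energy at B3LYP-D3(BJ)/def2-SVP in the gas phase, unless something else is named, and a barrier is counted from the minimum at the reactant end of the path. At the geometry's own level the calculation finds a barrier of 73.3 kcal/mol in electronic energy above the minimum at the reactant end of the path at B3LYP-D3(BJ)/def2-SVP in the gas phase, and the products are reached with a 47.1 kcal/mol reaction energy in electronic energy between the minima at the two ends of the path at B3LYP-D3(BJ)/def2-SVP in the gas phase.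

The nearest variant by name leaves the dispersion correction out. For it the single points yield a barrier of 73.0 kcal/mol in electronic energy above the minimum at the reactant end of the path at B3LYP/def2-SVP//B3LYP-D3(BJ)/def2-SVP in the gas phase, along with a 44.8 kcal/mol reaction energy in electronic energy between the minima at the two ends of the path at B3LYP/def2-SVP//B3LYP-D3(BJ)/def2-SVP in the gas phase. Put as a shift, at B3LYP-D3(BJ)/def2-SVP, in electronic energy, the D3(BJ) dispersion term moves the barrier, counted from the minimum at the reactant end of the path, by 0.3 kcal/mol, which counts as about the same.

The remaining level differs from the geometry's own in both parts of its name. Here the computed values are a barrier of 79.7 kcal/mol in electronic energy above the minimum at the reactant end of the path at M06-2X/def2-TZVP//B3LYP-D3(BJ)/def2-SVP in the gas phase and a 47.4 kcal/mol reaction energy in electronic energy between the minima at the two ends of the path at M06-2X/def2-TZVP//B3LYP-D3(BJ)/def2-SVP in the gas phase. For this one saddle point, in electronic energy in the gas phase, the change from B3LYP-D3(BJ)/def2-SVP to M06-2X/def2-TZVP//B3LYP-D3(BJ)/def2-SVP raises the barrier, counted from the minimum at the reactant end of the path, by 6.5 kcal/mol.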